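Let us put the step on the board and take our time with it: `Brc1cccc([C:2]2=[CH:9][C:7](=[O:5])[C:8](=[O:4])[O:1]2)c1>>Brc1cccc([C:2]([CH:9]=[C:7]=[O:5])=[O:1])c1.[C-:8]#[O+:4]`.

We begin with what sits where. The ring has five atoms: O1, C2, C9, C7 and C8. On C2 sits the bromophenyl group, with the bromine meta to the ring carbon that carries C2. C2 is doubly bonded to C9, and C9 carries one hydrogen. C7 and C8 are bonded to each other, and each bears a carbonyl oxygen: O5 on C7, O4 on C8. O1 is the ring oxygen, and it joins C8 to C2.

The step drawn here, read from left to right, is a loss of carbon monoxide from a furan-2,3-dione to an alpha-oxoketene.

Now we compare the two sides of the arrow. Two bonds break, O1-C8 and C8-C7, and no bond forms between atoms that were apart. Both breaking bonds end on C8. That carbon leaves with O4 as `[C-]#[O+]`, and the four remaining ring atoms stay in `[O:5]=[C:7]=[CH:9][C:2](=[O:1])c1cccc(Br)c1`. In that molecule O1 is the ketone oxygen on C2, and C7 is the central carbon of the ketene, with O5 at its end. O1-C2 rises to a double bond. C9-C2 drops to a single bond. C7-C9 rises to a double bond. C8-O4 rises to a triple bond.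

We leave the numbers aside for a moment and look at the forecast. From the structures alone, the forecaster reasoned that the lone pairs on O1 and the opening of the ring would help O1-C8 to break. The forecaster argued that losing C8-C7 at the outset would leave an acyl fragment on C7 with nothing to relax into. It expected one continuous concerted motion, and it pictured O1-C8 going ahead of C8-C7. The forecaster thought that C8-C7 would lengthen more slowly and would finish the departure of carbon monoxide once the oxygen bond had let go. The forecaster expected a central transition state, since two sigma bonds would go and only pi bonds would come in return. The forecaster also guessed a height for the barrier, which heating should be able to reach.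

Now we walk along the path, from the reactant end toward the product end. We keep our eyes on C8, the one atom that appears in both breaking bonds. Before we quote any height we fix the terms: unless something else is named, an energy here is an electronic energy at B3LYP-D3(BJ)/def2-SVP in the gas phase, and a barrier is counted from the minimum at the reactant end of the path. By bond order is meant the Wiberg bond order in the IAO basis, by charge the IAO charge.

Where does the transition state lie? The transition state comes at 49% of the stretch of the path in which the bonds change. We stand there and look at the two bonds to C8: at 49% of the stretch of the path in which the bonds change the electronic energy at B3LYP-D3(BJ)/def2-SVP in the gas phase is 28.0 kcal/mol above the minimum at the reactant end of the path, with O1-C8 at 2.07 Å (bond order 0.25), C8-C7 at 2.07 Å (0.36). Counted as a barrier, the climb comes out as a 28.0 kcal/mol barrier in electronic energy above the minimum at the reactant end of the path at B3LYP-D3(BJ)/def2-SVP in the gas phase. Beside it we set a 27.7 kcal/mol barrier in electronic energy above the minimum at the reactant end of the path at ωB97M-V/def2-TZVP//B3LYP-D3(BJ)/def2-SVP in the gas phase. The blind forecast of 31.0 kcal/mol for the barrier in electronic energy above the minimum at the reactant end of the path at B3LYP-D3(BJ)/def2-SVP in the gas phase lies 3.0 kcal/mol over the calculated value.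

With the height on the board, we turn to the place of the saddle point: the blind forecast that the transition state would be central does not hold: judged by how far the bond changes have come, the transition state is late.

Do the two bonds to C8 change together, or one after the other? At the transition state, O1-C8 is further along than C8-C7. Taking each bond on its own, O1-C8 is half changed at 26% of the stretch of the path in which the bonds change, and C8-C7 is half changed at 43% of that stretch. The blind forecast that O1-C8 would change before C8-C7 along the path holds: along the path O1-C8 changes before C8-C7. The forecast that the path would run in one stage holds: the path has a single stage.

What do the same two bonds look like once we have passed the top and walked on along the path? At 76% of the stretch of the path in which the bonds change the electronic energy at B3LYP-D3(BJ)/def2-SVP in the gas phase is 25.3 kcal/mol above the minimum at the reactant end of the path, with O1-C8 at 2.31 Å (bond order 0.12), C8-C7 at 2.43 Å (0.12). The point at 76% of that stretch is not the path's end: its energy stands 6.7 kcal/mol above the minimum at the product end of the path. The step as a whole has a reaction energy in electronic energy between the minima at the two ends of the path at B3LYP-D3(BJ)/def2-SVP in the gas phase that comes to 18.6 kcal/mol.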